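Which bonds change in the step `[H]/N=[CH:3]/[CH2:7][C:1](C)(C)[CH:5]=O>>C[C:1](C)=[CH2:7].[H]/N=[CH:3]/[CH:5]=O`, and what does its barrier say for a next step of its class?

C5-C3 has to form, C1-C5 and C7-C3 have to break, and C1-C7 rises to a double bond. Steps of two public data sets, computed anew, with the same pattern of forming, breaking and order-changing bonds between the same elements make up its class.

The reactant `[H]/N=[CH:3]/[CH2:7][C:1](C)(C)[CH:5]=O` is one open chain with no ring as drawn, and it carries a functional group at each end. At one end stands an aldehyde: C5 bears one hydrogen and a double bond to oxygen. At the other end stands an imine: C3 bears one hydrogen and a double bond to a nitrogen, and that nitrogen carries one hydrogen of its own. Two saturated carbons lie between these ends. C1 is quaternary: it bears two methyl groups and is joined to C5 and C7. C7 is a methylene carbon, bearing two hydrogens and joined to C1 and C3. The four carbons C5, C1, C7 and C3 are the reacting atoms, and at the saddle point they form a ring of four atoms. No hydrogen changes its partner in this step, the oxygen and the nitrogen stay doubly bonded to their carbons, and both methyl groups stay on C1. The chain gives two molecules. The new C5-C3 bond makes `[H]/N=C/C=O`, in which the aldehyde carbon and the imine carbon are neighbours. The new double bond makes `[CH2:7]=[C:1](C)C`, an alkene with a methylene end at C7 and two methyl groups at C1.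

On geometries from B3LYP-D3(BJ)/def2-SVP throughout: electronic energies in the gas phase, with barriers from the minimum at the reactant end of the path. The barrier of this step: 83.8 kcal/mol at M06-2X/def2-TZVP; 85.2 kcal/mol at ωB97M-V/def2-TZVP; the move, +1.4 kcal/mol. For that change the class's median is +0.6 kcal/mol over 413 steps computed alike; eight of ten lie between -0.9 kcal/mol and +1.7 kcal/mol; this step lies inside that span. What to allow for on a next step of this class computed alike: 1.5 kcal/mol around the barrier at M06-2X/def2-TZVP with the class's median added, as in eight of ten or more of these steps. For this step too the sum came within the allowance: 84.4 kcal/mol, 0.8 kcal/mol from its barrier at ωB97M-V/def2-TZVP; without the median added the miss is 1.4 kcal/mol; this step is one of the 413 steps counted.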